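In the dipole `CC[CH:2]=[N+:7]=[N-:4]` the carbon C2 bears an ethyl group and is joined through N7 to the terminal nitrogen N4. In the alkene `CS[CH:8]=[CH2:5]` a methylthio group stands on C8, while C5 is an unsubstituted methylene end. The product `CC[C@H:2]1[N:7]=[N:4][C@@H:8](SC)[CH2:5]1` is a ring of five atoms in which C2-C5 and N4-C8 are new bonds and C5-C8 and C2-N7 each drop to a single bond.

The forecaster reasoned that the methylthio group would push up the filled orbital of the alkene. It thought that both partners would then be rich in electrons and that their orbitals would pair poorly. The ethyl group was expected to slow the approach slightly. For the reaction energy the forecaster argued that two pi bonds would be traded for two sigma bonds in a ring that should cost almost nothing to close.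

How high is the climb? One convention comes before any figure: barriers are counted from the separated molecules; unless something else is named they are given in electronic energy, in the gas phase, at ωB97M-V/def2-TZVP//B3LYP-D3(BJ)/def2-SVP. For this saddle point the calculation gives a 12.0 kcal/mol barrier in electronic energy above the separated molecules at ωB97M-V/def2-TZVP//B3LYP-D3(BJ)/def2-SVP in the gas phase. The blind forecast of 17.0 kcal/mol for the barrier in electronic energy above the separated molecules at ωB97M-V/def2-TZVP//B3LYP-D3(BJ)/def2-SVP in the gas phase lies 5.0 kcal/mol over the calculated value. As to the energy of the whole step, the blind forecast of -38.0 kcal/mol for the reaction energy in electronic energy between the separate, relaxed molecules of the two sides at ωB97M-V/def2-TZVP//B3LYP-D3(BJ)/def2-SVP in the gas phase lies 4.1 kcal/mol over the calculated value.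

The same saddle point carries other figures once the kind of energy is changed. With vibrations in their ground state counted in, going from electronic energy to electronic energy with zero-point energy at B3LYP-D3(BJ)/def2-SVP in the gas phase raises the barrier, counted from the separated molecules, by 1.9 kcal/mol. Next, going from electronic energy to enthalpy at B3LYP-D3(BJ)/def2-SVP in the gas phase moves the barrier, counted from the separated molecules, by 0.9 kcal/mol, which counts as about the same. The free energy of activation is the difference in free energy between the transition state and the chosen starting point, thermal and entropic terms included. Here going from electronic energy to free energy (harmonic, 1 atm) at B3LYP-D3(BJ)/def2-SVP in the gas phase raises the barrier, counted from the separated molecules, by 15.4 kcal/mol. At the other standard state the result is a 25.5 kcal/mol barrier in free energy (harmonic, 1 M) above the separated molecules at ωB97M-V/def2-TZVP//B3LYP-D3(BJ)/def2-SVP in the gas phase. Treating the low modes after Grimme leaves a 25.4 kcal/mol barrier in free energy (low modes after Grimme, 1 M) above the separated molecules at ωB97M-V/def2-TZVP//B3LYP-D3(BJ)/def2-SVP in the gas phase.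

The remaining choice is the starting point of the count. The two molecules form a complex on the way to the saddle point, and from it the climb comes out as a 16.8 kcal/mol barrier in electronic energy above the complex of the two partners at ωB97M-V/def2-TZVP//B3LYP-D3(BJ)/def2-SVP in the gas phase. In free energy the same count yields a 20.9 kcal/mol barrier in free energy (harmonic, 1 M) above the complex of the two partners at ωB97M-V/def2-TZVP//B3LYP-D3(BJ)/def2-SVP in the gas phase. At the level of the geometry, counted from the complex of the two partners the barrier in electronic energy at B3LYP-D3(BJ)/def2-SVP in the gas phase is 7.0 kcal/mol higher than counted from the separated molecules. The depth of the complex is no sharp number here: in a double-zeta basis close partners borrow each other's basis functions, and that lowers both the complex and the transition state by a few kcal/mol against the separated molecules.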